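The bonds to be made in `FC(F)(F)[C:1]#[N+:7][O-:3].C[C:4](c1ncco1)=[O:2]>>C[C@:4]1(c2ncco2)[O:3][N:7]=[C:1](C(F)(F)F)[O:2]1` are C1-O2 and O3-C4, and those to be reduced in drawn order are C1-N7 and O2-C4. As drawn, from left to right, this step is a 1,3-dipolar cycloaddition of a nitrile oxide to a carbonyl group. The nitrile oxide `[O-:3][N+:7]#[C:1]C(F)(F)F` is a chain of three atoms, C1, N7 and O3, with a trifluoromethyl group on C1. A triple bond joins C1 to N7; N7 carries the formal positive charge and O3 the formal negative charge. In the carbonyl partner `C[C:4](=[O:2])c1ncco1`, C4 is double-bonded to O2 and bears a methyl group and an oxazole ring, attached through the ring carbon that stands between the ring oxygen and the ring nitrogen. The ends of the chain meet the carbonyl group crosswise: C1 bonds to O2, and O3 bonds to C4. In the product `C[C@:4]1(c2ncco2)[O:3][N:7]=[C:1](C(F)(F)F)[O:2]1`, C1-N7 is drawn as a double bond, O2-C4 drops to a single bond, and N7 and O3 carry no formal charge. The new ring in the product has five atoms, running C4, O3, N7, C1, O2, and holds two oxygens and one nitrogen. C1 bears the trifluoromethyl group, N7 and O2. C4 bears O2, O3, the methyl group and the oxazole ring, and the drawing gives this centre one configuration. The level is B3LYP-D3(BJ)/def2-SVP throughout, and the kind of energy is electronic; nothing was optimised in a solvent model: the gas-phase geometries are kept, and the energy in such a model is computed on them as they are; barriers are heights above the separated molecules. This step has a barrier of 10.9 kcal/mol in the gas phase and one of 13.6 kcal/mol in a conductor-like polarizable continuum model of acetonitrile: the change of medium shifts the barrier by +2.7 kcal/mol. Among the steps counted for the class, 72 in all, a median shift of +2.8 kcal/mol is found, and a span of +2.3 kcal/mol to +3.5 kcal/mol for eight of ten; this step belongs to those counted and lies within that span. Turning to a further step of this class, its barrier in the gas phase plus 2.8 kcal/mol stands for the one in the conductor-like model of acetonitrile, plus or minus 0.7 kcal/mol, the span's greatest distance from the median; the margin is on the shift alone, not on how true the continuum model is. For the step at hand, 10.9 kcal/mol plus 2.8 kcal/mol gives 13.7 kcal/mol; the barrier computed in the conductor-like model of acetonitrile is 13.6 kcal/mol; the gap, 0.1 kcal/mol, lies inside the margin; without the 2.8 kcal/mol of the rule the gap is 2.7 kcal/mol.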